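What the forecaster could see: the two structures, the list of bonds that change, the level and the medium. What it could not see: any number from the calculation. So these notes start where it started, with the drawing.

The step as drawn: `C[C:7](=O)[O:9][N:3]=[C:4]=N>>[H]/N=[C:4]1\[N:3]([C:7](C)=O)[O:9]1`.

In the reactant the acetyl carbon C7 is bonded to O9, O9 to N3, and N3 is doubly bonded to C4, the middle carbon of a chain of cumulated double bonds that ends in a terminal nitrogen. In the product C7 is bonded to N3 and O9 to C4, and N3, C4 and O9 make a three-membered ring. The terminal nitrogen stays doubly bonded to C4, outside that ring. Reading the two sides against each other, C7-N3 forms, O9-C4 forms, C7-O9 breaks and N3-C4 drops to a single bond. The nitrogen-oxygen bond of the reactant stays in place.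

The forecaster reasoned that the four-centred acyl transfer would be geometrically unfavourable. It pictured C7 passing through a near-tetrahedral arrangement between O9 and N3, with poor overlap. The small product ring should make the step uphill. The forecaster thought that C4 would accept the oxygen readily, but it judged that this would leave the cost of the small ring in place. The forecaster concluded that these costs would fix the height of the barrier. Both forming bonds were expected to be fairly advanced at the saddle. The forecaster thought the acyl transfer would be the harder motion, so C7-N3 should be the tighter of the two, with O9-C4 trailing slightly. The forecaster concluded that the uphill character and the extent of bond formation would make the transition state late.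

From here on the calculation speaks. Barriers are counted from the minimum at the reactant end of the path; unless something else is named they are given in electronic energy, in the gas phase, at B3LYP-D3(BJ)/def2-SVP. First the energy balance of the whole step: the two structures differ by a reaction energy of 18.2 kcal/mol in electronic energy between the minima at the two ends of the path at B3LYP-D3(BJ)/def2-SVP in the gas phase.

Then the climb. One figure for the saddle point is a 58.6 kcal/mol barrier in electronic energy above the minimum at the reactant end of the path at M06-2X/def2-TZVP//B3LYP-D3(BJ)/def2-SVP in the gas phase. A second figure is a 56.4 kcal/mol barrier in electronic energy above the minimum at the reactant end of the path at ωB97M-V/def2-TZVP//B3LYP-D3(BJ)/def2-SVP in the gas phase. The third figure is a 61.3 kcal/mol barrier in electronic energy above the minimum at the reactant end of the path at B3LYP-D3(BJ)/def2-SVP in the gas phase. The blind forecast of 34.0 kcal/mol for the barrier in electronic energy above the minimum at the reactant end of the path at B3LYP-D3(BJ)/def2-SVP in the gas phase was 27.3 kcal/mol too low.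

Next, the geometry. The path runs in one stage. At the saddle point the reacting atoms form a ring of four atoms. The reactant minimum has a C7-O9 distance of 1.36 Å at the reactant end of the path, and the saddle point has a C7-O9 distance of 1.75 Å at the transition state. For the acyl carbon and its new partner, the optimised saddle point has a C7-N3 distance of 1.96 Å. The forecast of 1.85 Å for C7-N3 was 0.11 Å too short, which counts as a hit. The product end has a C7-N3 distance of 1.44 Å at the product end of the path.

Now the ring closure onto the middle carbon, where the saddle point has an O9-C4 distance of 1.43 Å at the transition state. The forecast of 1.95 Å for O9-C4 was 0.52 Å too long. The product end has an O9-C4 distance of 1.33 Å at the product end of the path.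

Last question: what does the saddle look like in terms of bonding? For what follows, the charges are IAO charges and the bond orders are of Wiberg's kind, in the IAO basis. The computed structure has a C7-N3 bond order of 0.32 at the transition state and an O9-C4 bond order of 0.79. Beside these stand a C7-O9 bond order of 0.44 and an N3-C4 bond order of 1.21. Measured against the two ends of the path, C7-N3 has made 31% of its change in bond order. O9-C4 has made 77% of its change in bond order. The guess that C7-N3 would be the tighter forming bond, with O9-C4 trailing, does not hold: O9-C4 is ahead. C7-O9 has made 59% of its change in bond order. The three forming and breaking bonds have made 56% of their change in bond order on average. The blind forecast that the transition state would be late does not hold: the transition state is central.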